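`C[Si](C)(C)C/[CH:4]=[CH:7]/[CH2:2][Se@@:9](C)=[O:1]`

The ring in which the bonds change holds five atoms, O1, Se9, C2, C7 and C4, and the reaction as drawn is `C[Si](C)(C)C/[CH:4]=[CH:7]/[CH2:2][Se@@:9](C)=[O:1]>>C[Si](C)(C)C[C@H:4]([O:1][Se:9]C)[CH:7]=[CH2:2]`. As drawn, from left to right, this step is a [2,3]-sigmatropic rearrangement of an allylic sulfoxide or selenoxide (the Mislow-Evans type). Read from the left, the selenium atom Se9 carries a methyl group, the oxygen O1 and the allylic carbon C2. C2 is joined to C7, C7 is double-bonded to C4, and C4 bears the trimethylsilylmethyl group. In the same step, C4-O1 forms and C2-Se9 breaks. C4-C7 drops to a single bond, C7-C2 rises to a double bond, and Se9-O1 drops to a single bond. The product has its oxygen on C4, its selenium attached through O1, and a terminal double bond between C7 and C2.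

How high is the saddle point between these two structures? Is that height one number, or does it shift with the kind of energy quoted? And where does the step end relative to its start?

The level is ωB97M-V/def2-TZVP//B3LYP-D3(BJ)/def2-SVP in the gas phase, the energies are given in electronic energy and a barrier is counted from the reactant at its lowest located minimum, unless something else is named. The calculation places the saddle point at a barrier of 17.3 kcal/mol above the reactant at its lowest located minimum, in electronic energy at ωB97M-V/def2-TZVP//B3LYP-D3(BJ)/def2-SVP in the gas phase. The vibrational zero-point term enters next, with a barrier of 16.6 kcal/mol above the reactant at its lowest located minimum, in electronic energy with zero-point energy at ωB97M-V/def2-TZVP//B3LYP-D3(BJ)/def2-SVP in the gas phase. Enthalpy is the next kind of energy, and there the saddle point has a barrier of 16.3 kcal/mol above the reactant at its lowest located minimum, in enthalpy at ωB97M-V/def2-TZVP//B3LYP-D3(BJ)/def2-SVP in the gas phase. At B3LYP-D3(BJ)/def2-SVP in the gas phase, enthalpy in place of electronic energy moves the barrier, counted from the reactant at its lowest located minimum, by 1.0 kcal/mol: the two values count as about the same. Turning to free energy, the saddle point shows a barrier of 16.6 kcal/mol above the reactant at its lowest located minimum, in free energy (harmonic, 1 atm) at ωB97M-V/def2-TZVP//B3LYP-D3(BJ)/def2-SVP in the gas phase. At B3LYP-D3(BJ)/def2-SVP in the gas phase, free energy (harmonic, 1 atm) in place of electronic energy moves the barrier, counted from the reactant at its lowest located minimum, by 0.7 kcal/mol: the two values count as about the same. With the low modes treated separately, the calculation reaches a barrier of 16.6 kcal/mol above the reactant at its lowest located minimum, in free energy (low modes after Grimme, 1 atm) at ωB97M-V/def2-TZVP//B3LYP-D3(BJ)/def2-SVP in the gas phase.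

The standard state is the remaining choice. For a dissolved species, the standard state of a free energy is a fixed reference concentration, the counterpart of the fixed reference pressure of a gas. At that reference, the harmonic treatment gives a barrier of 16.6 kcal/mol above the reactant at its lowest located minimum, in free energy (harmonic, 1 M) at ωB97M-V/def2-TZVP//B3LYP-D3(BJ)/def2-SVP in the gas phase. The low-mode treatment there gives a barrier of 16.6 kcal/mol above the reactant at its lowest located minimum, in free energy (low modes after Grimme, 1 M) at ωB97M-V/def2-TZVP//B3LYP-D3(BJ)/def2-SVP in the gas phase.

What remains is where the step leads. The step has a reaction energy that comes to -12.3 kcal/mol between the minima at the two ends of the path, in electronic energy at ωB97M-V/def2-TZVP//B3LYP-D3(BJ)/def2-SVP in the gas phase. It also has a reaction energy that comes to -13.1 kcal/mol between the minima at the two ends of the path, in electronic energy at B3LYP-D3(BJ)/def2-SVP in the gas phase.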